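On the board we have the two partners with all their groups in view: `COC[CH2:6][OH:4].N#CC[N:8]=[CH2:5]>>COC[CH:6]=[O:4].N#CC[NH:8][CH3:5]`. C6 bears the hydroxyl oxygen O4 and the hydrogen H6, and its neighbour is a methylene carrying a methoxy group. N8 carries a cyanomethyl group and a double bond to the methylene end C5. Reading across the arrow, we see that H6-C6 and O4-H4 break while H6-C5 and H4-N8 form. C6-O4 gains double-bond character and C5-N8 drops to a single bond.

As drawn, from left to right, this step is an uncatalysed transfer of two hydrogens from an alcohol to an imine.

The forecaster pictured one cyclic motion with H6 moving as a hydride and H4 as a proton. It reasoned that stretching the bond at C6 would carry the main cost. The forecaster thought the methoxymethyl group would slightly raise the barrier. It judged that the two effects of the cyanomethyl group would roughly cancel. The forecaster reasoned that the absence of any metal or acid would leave the barrier unrelieved. For the balance of the step, it reasoned that turning the alcohol into the aldehyde would cost energy. Saturating the carbon-nitrogen double bond should release somewhat more, so the step should be downhill.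

Before we write any energy down, we fix our terms: unless something else is named, an energy here is an electronic energy at ωB97M-V/def2-TZVP on geometries from B3LYP-D3(BJ)/def2-SVP in the gas phase and a barrier is counted from the separated molecules. The calculation gives a barrier that comes to 30.3 kcal/mol above the separated molecules, in electronic energy at ωB97M-V/def2-TZVP//B3LYP-D3(BJ)/def2-SVP in the gas phase. On the height of this climb, the blind forecast of 33.0 kcal/mol for the barrier in electronic energy above the separated molecules at ωB97M-V/def2-TZVP//B3LYP-D3(BJ)/def2-SVP in the gas phase proved 2.7 kcal/mol too high.

Now we walk through the kinds of energy. With zero-point energy we write a barrier that comes to 27.6 kcal/mol above the separated molecules, in electronic energy with zero-point energy at ωB97M-V/def2-TZVP//B3LYP-D3(BJ)/def2-SVP in the gas phase. Enthalpy brings a barrier that comes to 27.1 kcal/mol above the separated molecules, in enthalpy at ωB97M-V/def2-TZVP//B3LYP-D3(BJ)/def2-SVP in the gas phase. Then comes free energy, with a barrier that comes to 39.4 kcal/mol above the separated molecules, in free energy (harmonic, 1 atm) at ωB97M-V/def2-TZVP//B3LYP-D3(BJ)/def2-SVP in the gas phase.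

The treatment of low modes after Grimme gives each vibration an entropy between that of a harmonic oscillator and that of a free rotor, closer to the rotor the softer the vibration, while zero-point energy and enthalpy stay harmonic. Under that treatment we have a barrier that comes to 40.5 kcal/mol above the separated molecules, in free energy (low modes after Grimme, 1 atm) at ωB97M-V/def2-TZVP//B3LYP-D3(BJ)/def2-SVP in the gas phase. Changing the standard state, we arrive at a barrier that comes to 37.6 kcal/mol above the separated molecules, in free energy (harmonic, 1 M) at ωB97M-V/def2-TZVP//B3LYP-D3(BJ)/def2-SVP in the gas phase and a barrier that comes to 38.6 kcal/mol above the separated molecules, in free energy (low modes after Grimme, 1 M) at ωB97M-V/def2-TZVP//B3LYP-D3(BJ)/def2-SVP in the gas phase.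

Next we keep the geometries and change the method. On the geometries optimised at B3LYP-D3(BJ)/def2-SVP, the saddle point's and those of the minima on both sides, the barrier in electronic energy above the separated molecules in the gas phase comes to 19.8 kcal/mol at B3LYP-D3(BJ)/def2-SVP, 30.1 kcal/mol at M06-2X/def2-TZVP, 28.4 kcal/mol at ωB97X-D/def2-TZVP and 30.3 kcal/mol at ωB97M-V/def2-TZVP. Read as gaps, with B3LYP-D3(BJ)/def2-SVP as the reference, M06-2X/def2-TZVP//B3LYP-D3(BJ)/def2-SVP gives a barrier, counted from the separated molecules, that is 10.3 kcal/mol higher, in electronic energy in the gas phase. Likewise, with B3LYP-D3(BJ)/def2-SVP as the reference, ωB97X-D/def2-TZVP//B3LYP-D3(BJ)/def2-SVP gives a barrier, counted from the separated molecules, that is 8.6 kcal/mol higher, in electronic energy in the gas phase.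

One last comparison remains for the barrier. To begin, going from the gas phase to a conductor-like polarizable continuum model of acetonitrile at B3LYP-D3(BJ)/def2-SVP, in electronic energy, moves the barrier, counted from the separated molecules, by 0.6 kcal/mol: the two values count as about the same. Beside it we place the second model: going from the gas phase to the SMD (solvation model based on density) continuum model of acetonitrile at B3LYP-D3(BJ)/def2-SVP, in electronic energy, moves the barrier, counted from the separated molecules, by 0.2 kcal/mol: the two values count as about the same. Toluene comes next, and going from the gas phase to a conductor-like polarizable continuum model of toluene at B3LYP-D3(BJ)/def2-SVP, in electronic energy, moves the barrier, counted from the separated molecules, by 0.4 kcal/mol: the two values count as about the same. Alongside that, going from the gas phase to the SMD (solvation model based on density) continuum model of toluene at B3LYP-D3(BJ)/def2-SVP, in electronic energy, moves the barrier, counted from the separated molecules, by 0.1 kcal/mol: the two values count as about the same.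

That leaves the place where the step leads. We find a -7.0 kcal/mol reaction energy between the minima at the two ends of the path, in electronic energy at ωB97M-V/def2-TZVP//B3LYP-D3(BJ)/def2-SVP in the gas phase. We note a -7.5 kcal/mol reaction energy between the minima at the two ends of the path, in electronic energy at B3LYP-D3(BJ)/def2-SVP in the gas phase. We also have a -5.0 kcal/mol reaction energy between the separate, relaxed molecules of the two sides, in electronic energy at ωB97M-V/def2-TZVP//B3LYP-D3(BJ)/def2-SVP in the gas phase. The blind forecast of -6.0 kcal/mol for the reaction energy in electronic energy between the separate, relaxed molecules of the two sides at ωB97M-V/def2-TZVP//B3LYP-D3(BJ)/def2-SVP in the gas phase proved 1.0 kcal/mol too low, which counts as a hit.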